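`C[C:6](=[S:5])[O:8][c:3]1cccc(-c2c(F)c(F)c(F)c(F)c2F)c1`

A: Start with the left-hand structure. C3 is a ring carbon and carries O8. O8 leads on to C6, and C6 bears a methyl group and S5 through a double bond. The same ring holds, meta to C3, a second ring with five fluorine atoms on it. The step as drawn: `C[C:6](=[S:5])[O:8][c:3]1cccc(-c2c(F)c(F)c(F)c(F)c2F)c1>>C[C:6]([S:5][c:3]1cccc(-c2c(F)c(F)c(F)c(F)c2F)c1)=[O:8]`

As drawn, from left to right, this step is a 1,3 shift of an aryl group from oxygen to sulfur in O-aryl thiono compounds.

B: Which bonds have to change?

A: Two bonds in the drawing are at the centre: C3-S5 forms and C3-O8 breaks. Within the other group, O8-C6 rises to a double bond and C6-S5 drops to a single bond.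

B: That leaves C3 dealing with both oxygen and sulfur. How long are those two contacts at the saddle point, and what does the motion there look like?

A: The optimised structure has C3-S5 at 2.29 Å and C3-O8 at 1.86 Å at the transition state. For comparison, the two ends of the path have C3-O8 at 1.39 Å at the reactant end of the path and C3-S5 at 1.78 Å at the product end of the path. The saddle point has a single imaginary frequency of 573i cm-1, and C3-O8 makes up 73% of the stretching of the two forming and breaking bonds in the imaginary mode. Now the bond orders: the bond orders are of Wiberg's kind, in the IAO basis and the charges are IAO charges, at B3LYP-D3(BJ)/def2-SVP.

B: Then how far has each bond come?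

A: C3-S5 has made 53% of its change in bond order at the transition state, and C3-O8 has made 54% of its change in bond order. Put directly, at the transition state, C3-O8 and C3-S5 are about equally far along. The step has a synchronicity of 0.98 at the transition state.

B: Where does that place the saddle point between reactant and product, and is there any stage on the path besides this one?

A: This is a central transition state, and the path has a single stage.

B: Which of S5 and O8 gives up electron density as the aryl group crosses over?

A: The calculation has S5 with a charge of -0.13 e at the reactant end of the path and S5 with a charge of -0.03 e at the transition state. On the other side stand O8 with a charge of -0.28 e at the reactant end of the path and O8 with a charge of -0.35 e at the transition state. The ring carbon itself has C3 with a charge of 0.20 e at the reactant end of the path and C3 with a charge of 0.16 e at the transition state.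

B: Now the energies. How high is the climb?

A: What follows is electronic energy at ωB97M-V/def2-TZVP on geometries from B3LYP-D3(BJ)/def2-SVP in the gas phase, with each barrier counted from the reactant at its lowest located minimum, wherever nothing else is named. The climb comes out as a barrier of 43.4 kcal/mol above the reactant at its lowest located minimum, in electronic energy at ωB97M-V/def2-TZVP//B3LYP-D3(BJ)/def2-SVP in the gas phase.

B: And where does the step end?

A: The step ends with a reaction energy of -12.0 kcal/mol between the reactant and the product, each at its lowest located minimum, in electronic energy at ωB97M-V/def2-TZVP//B3LYP-D3(BJ)/def2-SVP in the gas phase.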